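Which bonds have to be made and broken in `CC[B:5](CC)[CH2:8][C:3](C)=[O:1]>>CC[B:5](CC)[O:1][C:3](C)=[CH2:8]`?

The step drawn here, read from left to right, is a 1,3-shift of boron from carbon to oxygen in an alpha-boryl ketone.

B5-O1 forms and B5-C8 breaks.

What is the molecule on the left? It is a ketone. C3 carries a methyl group, a double bond to O1 and a single bond to C8. C8 is a methylene carbon bonded to B5, a boron that also carries two ethyl groups. B5 thus has three carbon partners, and O1 is bonded to C3 alone.

What stands on the right? It is a boron enolate. O1 links B5 to C3, and C8 is a terminal methylene carbon with no bond to boron. Neither side carries a formal charge.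

What happens between the three atoms of the backbone? C3-O1 drops to a single bond, and C8-C3 rises to a double bond.

Both levels are run on one set of geometries, from B3LYP-D3(BJ)/def2-SVP; reaction energies are differences between the reactant and the product, each at its lowest located minimum; all energies are electronic energies in the gas phase.

At M06-2X/def2-TZVP this step's reaction energy is -19.6 kcal/mol; at ωB97M-V/def2-TZVP it is -17.1 kcal/mol: a shift of +2.5 kcal/mol.

Among the 68 steps counted for this class, the median shift is +2.8 kcal/mol and eight of ten fall between +2.5 kcal/mol and +3.6 kcal/mol; among those counted, this step lies at the lower end of that span.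

For a further step in this class, add 2.8 kcal/mol to its reaction energy at M06-2X/def2-TZVP to estimate the one at ωB97M-V/def2-TZVP; the margin is 0.8 kcal/mol (how far the span above reaches from its median); what the margin covers is the shift's spread among the counted steps, not the error of either level.

Applied to this step, the rule turns -19.6 kcal/mol into -16.8 kcal/mol (plus 2.8 kcal/mol), against -17.1 kcal/mol at ωB97M-V/def2-TZVP; 0.3 kcal/mol apart, inside the margin.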